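`c1ccc([C:9]#[N+:5][CH-:3][C:1]2=[C:2]([CH3:4])CCC2)cc1`

The bonds to make and break are H4-C9 and H4-C4, as the drawn reaction has them: `c1ccc([C:9]#[N+:5][CH-:3][C:1]2=[C:2]([CH3:4])CCC2)cc1>>c1ccc(/[CH:9]=[N:5]/[CH:3]=[C:1]2/CCC[C:2]2=[CH2:4])cc1`. The step drawn here, read from left to right, is a [1,6] shift of hydrogen from a methyl group, cis to the dipole on the far carbon of the vinyl group, to the nitrile carbon of a C-vinyl nitrile ylide, giving a 2-azatriene.

The reactant is neutral overall, with a formal positive charge on N5 and a formal negative charge on C3. C9 carries a phenyl group and is joined to N5 by a triple bond, and N5 has a single bond to C3. C3 bears one hydrogen and links the dipole to C1, a member of a five-membered carbocycle. That ring holds a double bond between C1 and C2, and its other three atoms are methylene groups. C2 carries the methyl group, C4, and H4 is one of the three hydrogens on C4. Read along the chain, C4, C2, C1, C3, N5 and C9 make an open run of six heavy atoms, with H4 starting at one end and bonding to the atom at the other.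

In the product, C9 bears the phenyl group, the former H4 and a double bond to N5, and neither formal charge is drawn. C4 is a methylene end with two hydrogens. C4-C2 rises to a double bond outside the ring, C1-C3 rises to a double bond, also outside the ring, and C2-C1 drops to a single bond.

Electronic energies in the gas phase, barriers from the reactant at its lowest located minimum; both levels on geometries from B3LYP-D3(BJ)/def2-SVP. +3.3 kcal/mol: by so much this step's barrier moves from B3LYP-D3(BJ)/def2-SVP, 14.3 kcal/mol, to ωB97M-V/def2-TZVP, 17.6 kcal/mol. Eight of ten of the 166 steps of its class computed alike show a move between +2.0 kcal/mol and +3.6 kcal/mol, with a median of +2.8 kcal/mol: this step lies inside that span. The barrier at ωB97M-V/def2-TZVP of a next step computed alike is estimated by its barrier at B3LYP-D3(BJ)/def2-SVP with the class's median added, give or take 0.8 kcal/mol: for eight of ten or more of the counted steps the allowance was enough. With no median added, this step's two barriers, 14.3 kcal/mol and 17.6 kcal/mol, are 3.3 kcal/mol apart; with the median added the sum reads 17.1 kcal/mol and misses by 0.5 kcal/mol: within the allowance. The 166 steps counted include this step.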